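`FC(F)(F)c1ccc([N:9]=[N+:7]=[N-:3])cc1.COC[C:1]#[CH:8]`

N9-C8 and N3-C1 are the two bonds to be made in `FC(F)(F)c1ccc([N:9]=[N+:7]=[N-:3])cc1.COC[C:1]#[CH:8]>>COC[c:1]1[n:3][n:7][n:9](-c2ccc(C(F)(F)F)cc2)[cH:8]1`; every bond already present stays in place. The azide is `FC(F)(F)c1ccc([N:9]=[N+:7]=[N-:3])cc1`, a chain of three nitrogen atoms, N9, N7 and N3, attached through N9 to a benzene ring. The alkyne is `COC[C:1]#[CH:8]`, in which C1 and C8 are joined by a triple bond. The product is `COCc1cn(-c2ccc(C(F)(F)F)cc2)nn1`, a triazole with a five-membered ring. As drawn, from left to right, this step is a 1,3-dipolar cycloaddition of an azide to an alkyne.

N9 and N3 are the two ends of the nitrogen chain, and C1 and C8 are the two ends of the triple bond. N9 joins C8 and N3 joins C1, so a ring closes through N7. Going round that ring, the atoms are C1, N3, N7, N9 and C8. In the azide, N7 carries a formal positive charge and N3 a formal negative charge; the product as drawn has neither. N7-N3 is drawn as a double bond in the azide and is a bond of the ring in the product. C8-C1, the triple bond of the alkyne, is likewise a bond of the ring in the product.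

The reacting atoms differ in what they bear. N9 carries the benzene ring, and that ring has a trifluoromethyl group para to the azide. N7 and N3 carry no substituent in any of the structures. C1 carries a methoxymethyl group: a methylene carbon attached to C1 and to an oxygen atom, which in turn bears a methyl group. C8 is the terminal carbon of the alkyne and carries a single hydrogen, which it keeps in the product. In the product, C8 stands between N9 and C1, so the benzene ring and the methoxymethyl group sit on the two ring atoms that flank C8. N3 stands between C1 and N7. The trifluoromethyl group and the methoxy oxygen both lie outside the new ring, each separated from the reacting atoms by at least one carbon atom.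

A bond's progress is the share made of its change in Wiberg bond order from end to end of the path; the energies, electronic, in the gas phase, at B3LYP-D3(BJ)/def2-SVP, count from the complex of the two partners. 22.5 kcal/mol up to the saddle point, -62.4 kcal/mol from end to end of the path. At the saddle point N9-C8 measures 2.23 Å (bond order 0.26) and N3-C1 measures 2.13 Å (bond order 0.31). There the two forming bonds have come 22% of their way on the mean; in its class, 145 steps computed alike, the median is 22% and eight of ten lie between 21% and 24%: this step lies at that median. Cut in two at their median reaction energy, -66.6 kcal/mol, these steps stand so: the more downhill half has its saddle points at a median of 21%, the other half at 22%: within a point of each other: in this class the two halves do not part; this step is of the less downhill half. Beside two other classes computed alike, from the most downhill on, each with its median reaction energy and the median of how far the bonds have come at its saddle points: this step's own class, 145 steps: -66.6 kcal/mol, 22%; 614 steps of the kind a hetero-Diels-Alder reaction of a diene with a heterodienophile: -15.4 kcal/mol, 43%; 71 steps of the kind a 1,3-dipolar cycloaddition of nitrous oxide to an alkene: +0.9 kcal/mol, 42%. On a next step of this step's class allow for 2 points to either side of the class's median: eight of ten or more of its steps lie within that. At the more reliable ωB97M-V/def2-TZVP the median reaction energy for the 1,3-dipolar cycloaddition of nitrous oxide to an alkene would be about -5 kcal/mol in place of +0.9 kcal/mol, so over half of the steps counted for it are downhill, not uphill.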